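`C[C@H](c1cccc(C(F)(F)F)c1)[CH:3]=[O+:6][BH3-:8]`

Take the step drawn in the next sentence: which bonds change at its reacting atoms, and what barrier does the calculation give it?

H8-C3 has to form and B8-H8 has to break in `C[C@H](c1cccc(C(F)(F)F)c1)[CH:3]=[O+:6][BH3-:8]>>C[C@H](c1cccc(C(F)(F)F)c1)[CH2:3][O:6][BH2:8]`.

The step drawn here, read from left to right, is a hydride shift from boron to carbon in the Lewis adduct of a borane and a carbonyl compound.

The reactant `[BH3-:8][O+:6]=[CH:3][C@H](C)c1cccc(C(F)(F)F)c1` is that adduct. Its boron atom, B8, bears three hydrogens, one of them H8, and a single bond to O6. Boron here carries a formal negative charge. O6 carries the formal positive charge, with its single bond to B8 and its double bond to C3. C3 is the carbonyl carbon: beyond O6 it bears one hydrogen and one carbon substituent. That substituent is a stereocentre bearing a hydrogen, a methyl group and a benzene ring, and the ring carries a trifluoromethyl group meta to the point of attachment. H8 is the one atom that changes partners: it leaves B8 and arrives at C3. The methyl group, the ring and the trifluoromethyl group stand unchanged on both sides, and the stereocentre is drawn with the same configuration in reactant and product.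

In the product `[BH2:8][O:6][CH2:3][C@H](C)c1cccc(C(F)(F)F)c1` the new bond is H8-C3, and C3-O6 drops to a single bond. C3 now bears two hydrogens, O6 bears two single bonds, one to C3 and one to B8, and B8 bears two hydrogens and O6. The formal charges of the reactant are gone from O6 and B8. B8-O6 is drawn as a single bond on both sides.

Electronic energies in the gas phase, barriers from the reactant at its lowest located minimum; both levels on geometries from B3LYP-D3(BJ)/def2-SVP.

15.8 kcal/mol at B3LYP/def2-SVP, 15.1 kcal/mol at B3LYP-D3(BJ)/def2-SVP: this step's barrier moves by -0.7 kcal/mol between the two.

Among the 120 steps of its class computed alike the median move is -1.0 kcal/mol; between -1.9 kcal/mol and -0.5 kcal/mol lie eight of ten: this step lies inside that span.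

For a next step of this class computed alike: add the class's median to the barrier at B3LYP/def2-SVP and allow for 0.9 kcal/mol: in eight of ten or more of these steps the sum lay that near the barrier at B3LYP-D3(BJ)/def2-SVP.

On this step itself 15.8 kcal/mol with the median added gives 14.8 kcal/mol, 0.3 kcal/mol from the 15.1 kcal/mol at B3LYP-D3(BJ)/def2-SVP: within that allowance; taken as it is, the barrier at B3LYP/def2-SVP misses that at B3LYP-D3(BJ)/def2-SVP by 0.7 kcal/mol; this step is one of the 120 steps counted.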